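Two bonds have to be made in `Clc1ccc([C:7]#[N+:2][S-:3])cc1.CC(=O)[C:4]#[CH:1]>>CC(=O)[c:4]1[s:3][n:2][c:7](-c2ccc(Cl)cc2)[cH:1]1`: C7-C1 and S3-C4. The same step takes bond order from two multiple bonds, C7-N2 and C1-C4. No bond has to be broken outright.

One reactant is `[S-:3][N+:2]#[C:7]c1ccc(Cl)cc1`, a nitrile sulfide. Its reacting chain has three atoms: C7 carries the para-chlorophenyl group and is triply bonded to N2, and N2 is singly bonded to S3. As drawn, N2 bears a formal positive charge and S3 a formal negative charge. The other reactant is `[CH:1]#[C:4]C(C)=O`, a terminal alkyne with a ketone carbonyl attached to the triple bond. Its two reacting atoms are the ends of that triple bond: C1 carries the hydrogen and C4 carries the acetyl group.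

The chain has two ends and the triple bond has two carbons. The labels say how they pair: C7 is joined to C1, and S3 is joined to C4. The carbon with the aryl group thus meets the alkyne carbon with the hydrogen, and the sulfur meets the alkyne carbon with the acetyl group.

The product is `CC(=O)[c:4]1[cH:1][c:7](-c2ccc(Cl)cc2)[n:2][s:3]1`, an isothiazole with a five-membered ring. Going round that ring from the sulfur, the atoms are S3, N2, C7, C1 and C4. S3 and N2 stay bonded. The acetyl group therefore stands on C4, next to S3, and the para-chlorophenyl group stands on C7, next to N2. C1 keeps its hydrogen and lies between C7 and C4. Both C7-N2 and C1-C4 are triple bonds in the reactants and ring bonds in the product, which as drawn carries no formal charge on N2 or S3.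

How high is the saddle point of this step?

No structure was relaxed in a solvent: each number there rests on single points at the gas-phase geometries and is set against the gas phase; energies are electronic, at B3LYP-D3(BJ)/def2-SVP, the barrier counted from the complex of the two partners; 0.5 kcal/mol or less counts as about the same. For this step the calculation gives a barrier of 13.9 kcal/mol in the gas phase. For acetonitrile, the conductor-like model lowers the barrier by 1.2 kcal/mol; SMD lowers it by 1.4 kcal/mol. For toluene, the conductor-like model lowers the barrier by 0.6 kcal/mol; SMD lowers it by 0.6 kcal/mol. In the conductor-like model the barrier comes out 0.6 kcal/mol lower in acetonitrile than in toluene. By charge is meant the IAO charge. The labelled atoms are C7, N2 and S3 of the nitrile sulfide and C1 and C4 of the alkyne, and the bonds that change at them are C7-C1 and S3-C4, which form, and C7-N2 and C1-C4, which give up bond order. Signs aside, the labelled atoms bear about as much charge at the transition state as at the reactant end of the path. Take 100 steps computed alike whose labelled atoms bear about as much charge, signs aside, at the transition state: acetonitrile in the conductor-like model lowers the barrier in 48 of them, leaves it about the same in 35 and raises it in 17; this step is among the 48 with the lower barrier; in SMD acetonitrile lowers this step's barrier.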